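`CC(C)(c1ccco1)[C:5]#[CH:1].C[S:2][OH:9]>>CC(C)(c1ccco1)/[CH:5]=[CH:1]/[S@@:2](C)=[O:9]`

`CCC(=O)C(C)(C)[C:5]#[CH:1].C[S:2][OH:9]>>CCC(=O)C(C)(C)/[CH:5]=[CH:1]/[S@:2](C)=[O:9]`

As drawn, from left to right, either reaction is a syn addition of a sulfenic acid to an alkyne over five centres, giving the vinyl sulfoxide.

The single change between the two structures is one group on the alkyne: the 2-furyl member carries a 2-furyl ring where the propanoyl member carries a propanoyl group. In the 2-furyl member this group is a ring of five atoms, four carbons and one oxygen, joined through the ring carbon next to the oxygen; in the propanoyl member it is a ketone whose carbonyl carbon also bears an ethyl group. Each alkyne is terminal: C1 bears a hydrogen, and C5 is bonded to a carbon with two methyl groups. The changed group is attached to that same carbon: it stands one carbon removed from C5, and none of its own atoms gains or loses a bond. The other molecule is the same in both reactions, a sulfenic acid in which S2 bears a methyl group and O9, and O9 bears H9. In both reactions the O9-H9 bond breaks, while C5-H9 and C1-S2 form. C5-C1, a triple bond in the alkyne, is a double bond in the product. Each product has S2 bonded to its methyl group, to C1 and to O9, drawn with a sulfur-oxygen double bond, and the C5-C1 double bond is drawn trans, with S2 and the dimethyl-bearing carbon on opposite sides.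

No lower barrier is named where the two lie within 1.0 kcal/mol; either member's barrier starts from the separated molecules; one set of geometries, from B3LYP-D3(BJ)/def2-SVP, serves both levels; the kind of energy and the medium stay the same throughout: electronic energy, in the gas phase.

For the 2-furyl member the barrier at B3LYP/def2-SVP is 14.4 kcal/mol, for the propanoyl member it is 15.5 kcal/mol; between the two lies a gap of 1.1 kcal/mol, the 2-furyl member being the lower.

At B3LYP-D3(BJ)/def2-SVP, the 2-furyl member has a barrier of 8.0 kcal/mol and the propanoyl member one of 8.6 kcal/mol: 0.6 kcal/mol apart, and so too close to call.

From B3LYP/def2-SVP to B3LYP-D3(BJ)/def2-SVP the 2-furyl member's barrier moves by -6.4 kcal/mol and the propanoyl member's by -6.9 kcal/mol; with its sign, as the propanoyl member's barrier less the 2-furyl member's, the gap reads +1.1 kcal/mol and then +0.6 kcal/mol: a move of 0.5 kcal/mol.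

Over 212 counted pairs, made of 169 reactions of this class, the same change of level moves a barrier by 6.9 kcal/mol in the median and a pair's gap by 0.5 kcal/mol, sizes without sign; eight of ten gaps move by 1.2 kcal/mol or less; where the gap is called at B3LYP/def2-SVP, in 98 pairs, the order holds at B3LYP-D3(BJ)/def2-SVP in 79, turns in none and is too close to call in 19; the count holds this pair too.

If a further pair of this class is in question, the gap at B3LYP-D3(BJ)/def2-SVP is usually found within 1.2 kcal/mol of the gap at B3LYP/def2-SVP; against a gap's 0.5 kcal/mol, a barrier's own median move is 6.9 kcal/mol: twice as much or more; how true either level is lies outside these numbers.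

This pair's own move of the gap, 0.5 kcal/mol, lies within the 1.2 kcal/mol of eight in ten; the pair's order, called at B3LYP/def2-SVP, comes too close to call at B3LYP-D3(BJ)/def2-SVP.

How often such an estimate holds was counted on some computed cases of the class; for further cases it may hold less often.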